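In `COC/[CH:9]=[CH:4]\[CH2:8][N:1]=[N+:6]=[N-:2]>>COC[C@H:9]([CH:4]=[CH2:8])[N:2]=[N+:6]=[N-:1]` the bond to be made is N2-C9 and the bond to be broken is N1-C8. As drawn, from left to right, this step is a [3,3]-sigmatropic shift of an allylic azide (Winstein rearrangement). The reactant carries its azide chain on the methylene carbon C8: N1 is bonded to C8, N6 is the central nitrogen with the formal positive charge, and N2 is the terminal nitrogen with the formal negative charge. C8 is joined to C4, and C4 holds a double bond to C9, which bears one hydrogen and a methoxymethyl group. In the same step C4-C9 drops to a single bond and C8-C4 rises to a double bond. In the product C9 is a stereocentre bearing hydrogen, the methoxymethyl group, a vinyl group and the azide through N2, C8 is the terminal methylene of that vinyl group, and N1 is now the terminal nitrogen with the formal negative charge. Barriers from the reactant at its lowest located minimum, in electronic energy, in the gas phase, on geometries optimised at B3LYP-D3(BJ)/def2-SVP. At B3LYP/def2-SVP this step's barrier is 28.2 kcal/mol, at B3LYP-D3(BJ)/def2-SVP 26.4 kcal/mol: a move by -1.8 kcal/mol. Computed alike, 141 steps of its class show a median move of -2.5 kcal/mol; eight of ten moves range from -3.1 kcal/mol to -1.7 kcal/mol: this step lies inside that span. For a next step of this class computed alike, add the class's median to its barrier at B3LYP/def2-SVP and allow 0.8 kcal/mol either way for the barrier at B3LYP-D3(BJ)/def2-SVP: it held in eight of ten or more of these steps. Left as they are, this step's two barriers are 1.8 kcal/mol apart; the sum comes to 25.7 kcal/mol with the median, 0.7 kcal/mol away: within the allowance. This step is itself among the 141 steps counted.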